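The bonds to be made and broken are read off the reaction as drawn: `c1ccc([C:7](=[O:3])[N-:9][N+:6]#[C:5]c2ccccc2)cc1>>c1ccc(-[c:7]2[o:3][c:5](-c3ccccc3)[n:6][n:9]2)cc1`. As drawn, from left to right, this step is a ring closure of an N-acyl nitrile imine to a 1,3,4-oxadiazole.

One new bond forms, C5-O3, and no bond breaks outright. The other changes are changes of bond order along the atoms O3, C7, N9, N6 and C5, which make up an open chain in the reactant. That chain starts at O3, the oxygen of a carbonyl group, drawn with a double bond to C7. C7 is the carbonyl carbon; it bears a phenyl group and is joined by a single bond to N9. N9 carries a formal negative charge and has two neighbours, C7 and N6. N6 carries a formal positive charge and is joined to C5 by a triple bond. C5 stands at the other end of the chain and bears the second phenyl group. The molecule has no net charge, with the two formal charges on neighbouring nitrogens. None of the five chain atoms carries a hydrogen.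

The product is a neutral five-membered ring of one oxygen, two nitrogens and two carbons, with the formal charges gone. The new bond C5-O3 closes it, and O3 now stands between C5 and C7, each of which keeps its phenyl group. In one way of writing the ring, C7-O3 drops to a single bond, N9-C7 rises to a double bond and C5-N6 drops to a double bond. The nitrogen-nitrogen link stays single in that drawing.

On geometries from B3LYP-D3(BJ)/def2-SVP throughout: electronic energies in the gas phase, with barriers from the reactant at its lowest located minimum. This step's barrier reads 6.5 kcal/mol at B3LYP-D3(BJ)/def2-SVP and 6.4 kcal/mol at B3LYP-D3(BJ)/def2-TZVP, a move by -0.1 kcal/mol. Among the 97 steps of its class computed alike the median move is -0.2 kcal/mol; between -0.9 kcal/mol and -0.1 kcal/mol lie eight of ten: this step lies at the upper edge of that span. The class's median move, -0.2 kcal/mol, is small: what counts on a next step of this class computed alike is the allowance: the barrier at B3LYP-D3(BJ)/def2-SVP with the median added came within 0.7 kcal/mol of the barrier at B3LYP-D3(BJ)/def2-TZVP in eight of ten or more of these steps. For this step the sum is 6.3 kcal/mol and the barrier at B3LYP-D3(BJ)/def2-TZVP 6.4 kcal/mol: 0.1 kcal/mol apart, within the allowance; taken as it is, the barrier at B3LYP-D3(BJ)/def2-SVP misses that at B3LYP-D3(BJ)/def2-TZVP by 0.1 kcal/mol; this step is itself among the 97 steps counted.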